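`CC[C@@:3]1(c2cc(F)cc(F)c2)[CH2:5][C:2](=O)[O:8]1`

C3 carries an ethyl group and an aryl ring with two fluorine atoms, and it is bonded to the ring oxygen O8 and to the methylene carbon C5. Next to C5 stands C2, the carbonyl carbon, which is bonded to O8. The ring as drawn has four atoms. We write the step out in full: `CC[C@@:3]1(c2cc(F)cc(F)c2)[CH2:5][C:2](=O)[O:8]1>>CC[C:3](c1cc(F)cc(F)c1)=[CH2:5].O=[C:2]=[O:8]`. As drawn, from left to right, this step is a loss of carbon dioxide from a beta-lactone ([2+2] cycloreversion to an alkene). Two bonds break, C5-C2 and C3-O8. C5-C3 rises to a double bond, and O8-C2 rises to a double bond as well.

What should we make of this from the structures alone? The forecaster reasoned that the two bonds would not be equivalent. Loss of the oxygen from C3 would leave positive character at C3, and the ethyl group and the aryl ring would spread it. The two fluorine atoms should dampen this, but conjugation with the ring should still operate. The oxygen and the carbonyl should hold the negative charge comfortably. The forecaster reasoned that breaking C5-C2 first would leave a primary carbon with no such help. C3-O8 should therefore stretch ahead of C5-C2. The forecaster expected a single stage with no intermediate, and it expected C5-C2 to give way once C3-O8 was broken. The forecaster pictured a central transition state with the second bond still mostly intact. The forecaster judged that the substituted benzylic centre at C3 would lower the barrier compared with a simple unsubstituted case.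

Now we follow the path in the calculation, where the level is B3LYP-D3(BJ)/def2-SVP in the gas phase and the energies are given in electronic energy, unless something else is named; a barrier is counted from the minimum at the reactant end of the path. The bond orders are of Wiberg's kind, in the IAO basis and the charges are IAO charges. Our eyes stay on C5-C2 and C3-O8: 51% into the stretch of the path in which the bonds change, the electronic energy at B3LYP-D3(BJ)/def2-SVP in the gas phase stands at 32.5 kcal/mol above the minimum at the reactant end of the path; C5-C2 is 1.68 Å long (bond order 0.70), C3-O8 is 2.20 Å long (0.23).

Where does the transition state lie? The transition state comes at 55% of the stretch of the path in which the bonds change. The blind forecast that the transition state would be central holds: judged by how far the bond changes have come at the transition state, 58% on average (under 40% early, over 60% late), the transition state is central; the per cent of the stretch says where it lies on the way, which is another measure.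

How high is the barrier? The calculation gives a 39.3 kcal/mol barrier in electronic energy above the minimum at the reactant end of the path at ωB97M-V/def2-TZVP//B3LYP-D3(BJ)/def2-SVP in the gas phase. For the path itself we have a 33.0 kcal/mol barrier in electronic energy above the minimum at the reactant end of the path at B3LYP-D3(BJ)/def2-SVP in the gas phase. The blind forecast of 32.0 kcal/mol for the barrier in electronic energy above the minimum at the reactant end of the path at B3LYP-D3(BJ)/def2-SVP in the gas phase lies 1.0 kcal/mol under the calculated value and counts as a hit.

Do C3-O8 and C5-C2 change together, or one after the other? The blind forecast that C3-O8 would change before C5-C2 along the path holds: along the path C3-O8 changes before C5-C2. We can mark a place for each bond on the path: C3-O8 is half changed at 38% of the stretch of the path in which the bonds change, and C5-C2 is half changed at 63% of that stretch. As for the shape of the path, the blind forecast that the path would run in one stage holds: the path has a single stage.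

Then we read C5-C2 and C3-O8 once more: 97% into the stretch of the path in which the bonds change, the electronic energy at B3LYP-D3(BJ)/def2-SVP in the gas phase stands at 8.6 kcal/mol above the minimum at the reactant end of the path; C5-C2 is 2.23 Å long (bond order 0.10), C3-O8 is 2.45 Å long (0.01). At 97% of that stretch the path is not yet at its end: the energy there lies 22.6 kcal/mol above the minimum at the product end of the path. The step has a reaction energy in electronic energy between the minima at the two ends of the path at B3LYP-D3(BJ)/def2-SVP in the gas phase that comes to -14.0 kcal/mol.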